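What is drawn on each side of this step, and which bonds between labelled atoms are new or gone? On the left stands `C1COC(/[N:7]=[CH:5]/[CH:4]=[N+:8]=[N-:3])O1`: a saturated five-membered ring with two oxygen atoms sits on N7 through the carbon between those oxygens, C5 and C4 each bear one hydrogen, and N3 carries no substituent. On the right stands `C1COC([n:7]2[n:3][n:8][cH:4][cH:5]2)O1`. The step drawn here, read from left to right, is a ring closure of an alpha-diazoimine to a 1,2,3-triazole.

The reactant is an open chain on the oxygen-containing ring. N7 is doubly bonded to C5, C5 is singly bonded to C4, and C4 ends in the diazo unit, with N8 at its centre and N3 at its terminus. N8 bears a formal positive charge and N3 a formal negative charge. The product is an uncharged isomer with two rings: N7, N3, N8, C4 and C5 make up a new five-membered ring of three nitrogens and two carbons, and the oxygen-containing ring is its substituent at N7. The one new bond is N7-N3, which closes this ring. No bond is gone as drawn. With the new ring written in alternating single and double bonds, N7-C5 and C4-N8 each drop to a single bond and C5-C4 rises to a double bond.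

The two reaction energies told here are taken between the minima at the two ends of the path, as the product side's energy less the reactant side's; the geometries, the harmonic frequencies and the energies all come from one level, B3LYP-D3(BJ)/def2-SVP in the gas phase; the class is one in which one molecule becomes another. The correction of this step is +2.3 kcal/mol: its reaction energy is -19.2 kcal/mol in electronic energy and -16.9 kcal/mol with zero-point energy. The correction is a change in zero-point energy, the energy that every vibration keeps even at absolute zero: no molecule is gained or lost here, so the correction reflects stiffer or softer vibrations, not more or fewer of them. Taking every class together, over 550 computed steps in which one molecule becomes another, none larger than 23 non-hydrogen atoms, the middle one of the corrections is +0.3 kcal/mol; four in five stay between -1.0 kcal/mol and +2.1 kcal/mol; for a step whose class is not counted, that gives: the electronic reaction energy as it stands, margin 1.8 kcal/mol. In this one class 38 steps are counted: median correction +2.0 kcal/mol, four fifths of them between +2.0 kcal/mol and +2.2 kcal/mol; this step lies over that range. Knowing the class sharpens the estimate: add 2.0 kcal/mol to the electronic reaction energy of a further step to reach the one with zero-point energy, margin 0.2 kcal/mol, as far as that range reaches from the median; it is the correction's spread that the margin measures: how accurate the reaction energy is at this level is another matter. On this step the coarser rule adds nothing: -19.2 kcal/mol against -16.9 kcal/mol computed, 2.3 kcal/mol apart, outside the coarser rule's margin of 1.8 kcal/mol. By the class's median, -19.2 kcal/mol plus 2.0 kcal/mol, the estimate for this step is -17.2 kcal/mol: a gap of 0.3 kcal/mol to the computed -16.9 kcal/mol, outside the class's margin of 0.2 kcal/mol; here the class's rule comes nearer.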